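`Fc1cccc([C:7]2=[CH:8][CH2:1][S:2][CH:4]=[CH:9]2)c1`

Start with what the drawing gives you. The ring has six atoms: C7, C8, C1, S2, C4 and C9. Sulfur S2 sits between the methylene carbon C1 and the vinylic carbon C4, and C4 carries a hydrogen. A fluorophenyl group stands on C7, with the fluorine meta on that benzene ring. C7 is double-bonded to C8 and single-bonded to C9, and C9 is double-bonded to C4. Here is the step: `Fc1cccc([C:7]2=[CH:8][CH2:1][S:2][CH:4]=[CH:9]2)c1>>Fc1cccc(/[C:7]([CH:8]=[CH2:1])=[CH:9]/[CH:4]=[S:2])c1`. The step drawn here, read from left to right, is a six-electron ring opening of a 2H-thiopyran, in which the bond from sulfur to the saturated ring carbon breaks, to an open-chain thiocarbonyl compound with a cis middle double bond.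

What must change? S2-C1 breaks. C1-C8 rises to a double bond, C7-C9 rises to a double bond, and S2-C4 rises to a double bond. C8-C7 drops to a single bond, and C9-C4 drops to a single bond.

Now, what would you guess from the structures alone? The forecaster reasoned that the carbon-sulfur single bond is weak and long, and it argued that stretching it should cost little. The forecaster expected the new carbon-sulfur double bond to be a poor pi bond, and it reasoned that the open chain would gain little from it. From that balance the transition state should lie late, with S2-C1 already long. The forecaster argued that bond breaking and the pi shift would be coupled through the cyclic array of six electrons, and it concluded that one continuous stage should carry the whole process. The forecaster judged the barrier by setting the weak bond against the poor new double bond.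

Now walk the path with the calculation in hand. One convention to keep in mind: the setting, unless another is named: electronic energy, B3LYP-D3(BJ)/def2-SVP, the gas phase, with a barrier measured from the minimum at the reactant end of the path. The charges are IAO charges and the bond orders are of Wiberg's kind, in the IAO basis.

Which bond should you watch on the way? Watch S2-C1: at 4% of the stretch of the path in which the bonds change, the electronic energy at B3LYP-D3(BJ)/def2-SVP in the gas phase is 5.9 kcal/mol above the minimum at the reactant end of the path, with S2-C1 at 1.99 Å (bond order 0.93).

Where does the transition state lie? The transition state comes at 68% of the stretch of the path in which the bonds change. Is that early or late? The blind forecast that the transition state would be late holds: early or late is judged here by the bond order: the breaking bond has come 77% of its way at the transition state (early under 40%, late over 60%), which makes it late; the place on the way, in per cent of the stretch, is a second measure.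

How high does it stand? The climb comes out as a barrier of 30.9 kcal/mol above the minimum at the reactant end of the path, in electronic energy at ωB97M-V/def2-TZVP//B3LYP-D3(BJ)/def2-SVP in the gas phase. On the path's own energies, the same climb is a barrier of 22.8 kcal/mol above the minimum at the reactant end of the path, in electronic energy at B3LYP-D3(BJ)/def2-SVP in the gas phase. The blind forecast of 30.0 kcal/mol for the barrier in electronic energy above the minimum at the reactant end of the path at B3LYP-D3(BJ)/def2-SVP in the gas phase turned out 7.2 kcal/mol too high.

As for the shape of the path, the blind forecast that the path would run in one stage holds: along the path the bonds change in one stage.

Return to S2-C1 at the other edge of the stretch: at 100% of the stretch of the path in which the bonds change, the electronic energy at B3LYP-D3(BJ)/def2-SVP in the gas phase is 22.0 kcal/mol above the minimum at the reactant end of the path, with S2-C1 at 2.92 Å (bond order 0.12). Over the whole step, the calculation gives a reaction energy of 21.2 kcal/mol between the minima at the two ends of the path, in electronic energy at B3LYP-D3(BJ)/def2-SVP in the gas phase.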